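I read the groups off the drawing of the step: `C[C:2]1=[C:1](C)[C@@H:6](F)[C:5]1=O>>C[C:2](/[C:1](C)=[CH:6]/F)=[C:5]=O`. The left side is my reactant. C1 carries a methyl group. C2 carries a methyl group too. C1 and C2 share the double bond of the ring. C6 carries a fluorine and a hydrogen. C6 is bonded to C1 on one side and to C5 on the other. C5 carries the oxygen as a carbonyl, and C5 is bonded to C2 as well. The ring in the reactant has four atoms, all of them carbon.

Now the right side. I see an open chain. C5 still holds the oxygen, and it stands in a ketene unit with C2. C2 keeps its methyl group. C1 keeps its methyl group. C6 keeps its fluorine and its hydrogen.

What must change? I compare the two sides bond by bond. C5-C6 breaks. It is the only bond that breaks, and no bond forms. C5-C2 rises to a double bond. C1-C6 rises to a double bond. C2-C1 drops to a single bond. As drawn, from left to right, this step is an electrocyclic ring opening of a cyclobutenone to a vinylketene.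

Now the expectations. They come from a blind forecast, not from me. The forecaster reasoned that fluorine on C6 would turn outward, away from C2. It thought that this turn would spare the fluorine lone pairs a repulsion with the developing pi system at the breaking bond. The forecaster expected that preference to lower the barrier. It expected the methyl groups on C1 and C2 to give mild help to the developing conjugated system. It argued that the carbonyl at C5 would weaken C5-C6 and help delocalize the transition state. The forecaster guessed a figure for the barrier from these arguments. The forecaster pictured only partial stretching of C5-C6 and partial rotation of the ends at the transition state. It concluded that the transition state should be central. It expected bond lengthening and rotation of the ends to run as one motion through a single stage.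

That leaves me three things to settle: the height of the saddle point, its place, and the shape of the path. I commit to that list and walk the path.

What follows is electronic energy at B3LYP-D3(BJ)/def2-SVP in the gas phase wherever nothing else is named, with each barrier counted from the minimum at the reactant end of the path. The bond orders are of Wiberg's kind, in the IAO basis and the charges are IAO charges.

C5-C6 is the bond I watch. I stop on the climb and read its length and its bond order. 50% into the stretch of the path in which the bonds change, the electronic energy at B3LYP-D3(BJ)/def2-SVP in the gas phase stands at 23.4 kcal/mol above the minimum at the reactant end of the path; C5-C6 is 2.00 Å long (bond order 0.55).

Where does the transition state lie? The transition state lies at 60% of the stretch of the path in which the bonds change.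

How high is it? The climb comes out as a 25.0 kcal/mol barrier in electronic energy above the minimum at the reactant end of the path at B3LYP-D3(BJ)/def2-SVP in the gas phase. Beside it stands a 29.0 kcal/mol barrier in electronic energy above the minimum at the reactant end of the path at ωB97M-V/def2-TZVP//B3LYP-D3(BJ)/def2-SVP in the gas phase. On the height: the blind forecast of 24.0 kcal/mol for the barrier in electronic energy above the minimum at the reactant end of the path at B3LYP-D3(BJ)/def2-SVP in the gas phase was 1.0 kcal/mol too low, which counts as a hit.

How far has the breaking bond come? C5-C6 reaches half of its change at 55% of the stretch of the path in which the bonds change. For the position of the saddle point, the blind forecast that the transition state would be central holds: judged by how far the bond changes have come, the transition state is central.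

And the profile as a whole? The forecast that the path would run in one stage holds: the path has a single stage.

I go on past the saddle point. The bond to read again is C5-C6. 97% into the stretch of the path in which the bonds change, the electronic energy at B3LYP-D3(BJ)/def2-SVP in the gas phase stands at 14.1 kcal/mol above the minimum at the reactant end of the path; C5-C6 is 2.50 Å long (bond order 0.09).

At 97% of that stretch the path is not yet at its end: the energy there lies 10.0 kcal/mol above the minimum at the product end of the path. The calculation finds a reaction energy of 4.1 kcal/mol in electronic energy between the minima at the two ends of the path at B3LYP-D3(BJ)/def2-SVP in the gas phase.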